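The forecaster in this case had the drawn structures, the bonds that change, the level and the medium, and it had no energy, length or charge from the calculation. The step as drawn is `COC(=O)[C:4](C)=[N+:7]=[N-:1].CC(=O)OC[C:9]#[C:6]C>>COC(=O)[C@:4]1(C)[N:7]=[N:1][C:6](C)=[C:9]1COC(C)=O`. As drawn, from left to right, this step is a 1,3-dipolar cycloaddition of a diazo compound to an alkyne. Partner A is `COC(=O)[C:4](C)=[N+:7]=[N-:1]`, which bears N1, C4 and N7, and partner B is `C[C:6]#[C:9]COC(C)=O`, which bears C6 and C9.

C4 carries a methyl group and the ester group, and it is bonded to N7, which is bonded to the terminal N1. On the triple bond, C6 carries a methyl group and C9 carries the acetoxymethyl group. C4-C9 and N1-C6 are the two bonds that form, so a five-membered ring closes through C4, N7, N1, C6 and C9. In the drawn product, N7 and N1 are joined by a double bond, as are C6 and C9, and C4 is a stereocentre.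

The forecaster reasoned that the ester group on C4 would pull electron density out of the diazo carbon. It thought that this would leave the dipole less eager to react. The forecaster judged that neither group on the triple bond would activate it much. The forecaster concluded that the barrier would stand above that of a simple diazo compound with a terminal alkyne. For the lengths, the forecaster argued that C4 would be the more nucleophilic end of the dipole. It reasoned that C9 would be the more electrophilic alkyne carbon. It expected N1 to be the weaker bond-former. C4-C9 should therefore be the shorter of the two forming bonds at the transition state, and the forecaster put a separate length on each. The forecaster judged that the energy released on closing the ring would put the transition state early.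

The optimised saddle point has a single imaginary frequency of 434i cm-1. C4-C9 makes up 50% of the stretching of the two forming bonds in the imaginary mode, and N1-C6 makes up 50% of the stretching of the two forming bonds in the imaginary mode. There the reacting atoms form a ring of five atoms, and the non-reacting carbonyl group on C4 is s-trans.

At the carbon end of the dipole, the optimised structure has C4-C9 at 2.29 Å at the transition state; the forecast of 2.25 Å for C4-C9 turned out 0.04 Å too short, which counts as a hit. Across the nitrogen end of the ring, the same structure has N1-C6 at 2.21 Å. The forecast of 2.48 Å for N1-C6 turned out 0.27 Å too long. The guess that C4-C9 would be the shorter forming bond at the transition state did not hold. For comparison, the path ends with C4-C9 at 1.51 Å at the product end of the path and N1-C6 at 1.43 Å.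

Bond orders allow a second reading of the same geometry, and the bond orders are of Wiberg's kind, in the IAO basis and the charges are IAO charges, at B3LYP-D3(BJ)/def2-SVP. Along the path the bonds change in one stage. The bond order of C4-C9 at the transition state, 0.27, and that of N1-C6, 0.29, are about the same. Among the bonds already present in the partners, the saddle point shows C4-N7 with a bond order of 1.25 at the transition state, C9-C6 with a bond order of 2.45 and N7-N1 with a bond order of 2.28. On average the two forming bonds stand at 27% of their change in bond order, and the structure has a synchronicity of 0.98 at the transition state. The blind forecast that the transition state would be early holds: the transition state is early.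

Between the partners, partner A has given up 0.06 e of charge at the transition state, and partner B has taken up 0.06 e of charge at the transition state. Of the two frontier pairings, the gap from the HOMO of partner B to the LUMO of partner A at B3LYP-D3(BJ)/def2-SVP, 5.3 eV, is smaller than the gap from the HOMO of partner A to the LUMO of partner B at B3LYP-D3(BJ)/def2-SVP, 6.6 eV.

What remains is the energy of the step, and a convention is needed for it: the level is ωB97X-D/def2-TZVP//B3LYP-D3(BJ)/def2-SVP in the gas phase, the energies are given in electronic energy and a barrier is counted from the separated molecules, unless something else is named. Between the two ends of the step lies a reaction energy of -49.5 kcal/mol at ωB97X-D/def2-TZVP//B3LYP-D3(BJ)/def2-SVP in the gas phase, in electronic energy, between the separate, relaxed molecules of the two sides. Reaching the saddle-point geometry costs each partner energy, and the electronic distortion energy of partner B at B3LYP-D3(BJ)/def2-SVP in the gas phase, 12.5 kcal/mol, is smaller than that of partner A, 20.0 kcal/mol. The 20.0 kcal/mol of electronic energy to distort partner A, the 12.5 kcal/mol of electronic energy to distort partner B and the electronic interaction energy of -21.7 kcal/mol between them add up to the barrier of 10.8 kcal/mol in electronic energy above the separated molecules at B3LYP-D3(BJ)/def2-SVP in the gas phase. The calculation arrives at a 19.6 kcal/mol barrier at ωB97X-D/def2-TZVP//B3LYP-D3(BJ)/def2-SVP in the gas phase, in electronic energy, above the separated molecules for this step, and the blind forecast of 26.0 kcal/mol for the barrier in electronic energy above the separated molecules at ωB97X-D/def2-TZVP//B3LYP-D3(BJ)/def2-SVP in the gas phase turned out 6.4 kcal/mol too high.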